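Before planning anything with this pair, I look at what sits on the reacting atoms: `CC(=O)/[CH:5]=[S+:8]/[O-:9].COC(=O)C[C:6]#[CH:4]>>COC(=O)C[C:6]1=[CH:4][O:9][S:8][C@@H:5]1C(C)=O`. In the left-hand molecule, C5 bears an acetyl group and one hydrogen and is double-bonded to S8, which carries O9; the drawing puts a plus charge on S8 and a minus charge on O9. In the alkyne, C4 is the end carbon with its hydrogen, while C6 carries a methylene group leading to a methyl ester. Two bonds form, C5-C6 and O9-C4, closing a five-membered ring of C6, C4, O9, S8 and C5. C5-S8 drops to a single bond, and the triple bond between C6 and C4 appears in the product as a double bond. The acetyl group stays on C5. As drawn, from left to right, this step is a 1,3-dipolar cycloaddition of a sulfine (a thiocarbonyl oxide) to an alkyne. This sulfine has two forms, and this step starts from the one with the larger group on carbon across from the oxygen; its barrier and reaction energy count from that form alone.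

How high is the barrier to this ring, and how far does the figure differ from level to level? What does the reaction energy come to at each level? The saddle point and the minima on both sides were optimised at B3LYP-D3(BJ)/def2-SVP, and every other level here is a single point on those geometries. The setting, unless another is named: electronic energy, B3LYP-D3(BJ)/def2-SVP, the gas phase, with a barrier measured from the separated molecules.

The shifts come before the barriers themselves. To begin, with B3LYP-D3(BJ)/def2-SVP as the reference, B3LYP/6-31G(d)//B3LYP-D3(BJ)/def2-SVP gives a barrier, counted from the separated molecules, that is 10.5 kcal/mol higher, in electronic energy in the gas phase. Staying with the basis set of the geometry's own level, with B3LYP-D3(BJ)/def2-SVP as the reference, PBE0-D3(BJ)/def2-SVP//B3LYP-D3(BJ)/def2-SVP moves the barrier, counted from the separated molecules, by no more than 0.1 kcal/mol, in electronic energy in the gas phase: the two values count as about the same. On that basis set once more, with B3LYP-D3(BJ)/def2-SVP as the reference, ωB97X-D/def2-SVP//B3LYP-D3(BJ)/def2-SVP gives a barrier, counted from the separated molecules, that is 6.2 kcal/mol higher, in electronic energy in the gas phase. The remaining level changes the basis set as well: with B3LYP-D3(BJ)/def2-SVP as the reference, M06-2X/def2-TZVP//B3LYP-D3(BJ)/def2-SVP gives a barrier, counted from the separated molecules, that is 11.3 kcal/mol higher, in electronic energy in the gas phase.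

Now the barriers, in the same order of levels. The calculation starts from a barrier of 6.8 kcal/mol above the separated molecules, in electronic energy at B3LYP-D3(BJ)/def2-SVP in the gas phase. Then comes a barrier of 17.3 kcal/mol above the separated molecules, in electronic energy at B3LYP/6-31G(d)//B3LYP-D3(BJ)/def2-SVP in the gas phase. Next stands a barrier of 6.7 kcal/mol above the separated molecules, in electronic energy at PBE0-D3(BJ)/def2-SVP//B3LYP-D3(BJ)/def2-SVP in the gas phase. After that there is a barrier of 13.0 kcal/mol above the separated molecules, in electronic energy at ωB97X-D/def2-SVP//B3LYP-D3(BJ)/def2-SVP in the gas phase. The final figure is a barrier of 18.1 kcal/mol above the separated molecules, in electronic energy at M06-2X/def2-TZVP//B3LYP-D3(BJ)/def2-SVP in the gas phase.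

The ring product gets its own figures, level by level. From the two starting molecules to the ring, the calculation gives a reaction energy of -67.6 kcal/mol between the separate, relaxed molecules of the two sides, in electronic energy at B3LYP-D3(BJ)/def2-SVP in the gas phase. Then comes a reaction energy of -55.1 kcal/mol between the separate, relaxed molecules of the two sides, in electronic energy at B3LYP/6-31G(d)//B3LYP-D3(BJ)/def2-SVP in the gas phase. Next stands a reaction energy of -74.6 kcal/mol between the separate, relaxed molecules of the two sides, in electronic energy at PBE0-D3(BJ)/def2-SVP//B3LYP-D3(BJ)/def2-SVP in the gas phase. After that there is a reaction energy of -71.4 kcal/mol between the separate, relaxed molecules of the two sides, in electronic energy at ωB97X-D/def2-SVP//B3LYP-D3(BJ)/def2-SVP in the gas phase. The final figure is a reaction energy of -55.2 kcal/mol between the separate, relaxed molecules of the two sides, in electronic energy at M06-2X/def2-TZVP//B3LYP-D3(BJ)/def2-SVP in the gas phase.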